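`CCC(=O)[C@@H:1]1[CH2:4][C:2](OC)=[N:6]1`

Four ring atoms carry the whole change in this step. C1 bears one hydrogen and a propanoyl group, whose carbonyl carbon is bonded directly to C1. N6 is the ring nitrogen and bears no substituent. C2 bears a methoxy group and is doubly bonded to N6. C4 is a methylene group that links C1 and C2. The molecule holds a four-membered ring of three carbons and one nitrogen, and its one stereocentre is the ring carbon that bears the propanoyl group.

Written with its labels, the step is `CCC(=O)[C@@H:1]1[CH2:4][C:2](OC)=[N:6]1>>CCC(=O)/[CH:1]=[N:6]/[C:2](OC)=[CH2:4]`.

The step drawn here, read from left to right, is a four-electron ring opening of a 1-azetine.

The drawn structures name the bonds in question. C4-C1 breaks, and no new bond forms between two atoms that were apart. C4-C2 rises to a double bond, N6-C1 rises to a double bond, and C2-N6 drops to a single bond. The four atoms now make an open chain, with C4 as a terminal methylene end, C2 still bearing the methoxy group, and the C2-N6 single bond between two double bonds. C1 keeps its hydrogen and the propanoyl group and is no longer a stereocentre. The carbonyl group of the propanoyl unit is drawn the same on both sides.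

Several things are open. Where on the stretch in which the bonds change does the transition state lie, and how high is it? How far has the breaking bond gone at that place? Do the changes run in one stage or in several?

Unless something else is named, an energy here is an electronic energy at B3LYP-D3(BJ)/def2-SVP in the gas phase, and a barrier is counted from the minimum at the reactant end of the path. Likewise, by bond order is meant the Wiberg bond order in the IAO basis.

The bond to watch along the path is C4-C1, the link between the methylene carbon and the carbon that bears the propanoyl group. In the calculation, 3% into the stretch of the path in which the bonds change, the electronic energy at B3LYP-D3(BJ)/def2-SVP in the gas phase stands at 15.2 kcal/mol above the minimum at the reactant end of the path; C4-C1 is 1.77 Å long (bond order 0.90).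

The next thing to look at is the top of the profile. The transition state comes at 45% of the stretch of the path in which the bonds change. The computed climb to it comes out as a barrier of 33.5 kcal/mol in electronic energy above the minimum at the reactant end of the path at B3LYP-D3(BJ)/def2-SVP in the gas phase. Beside it stands a barrier of 38.9 kcal/mol in electronic energy above the minimum at the reactant end of the path at ωB97M-V/def2-TZVP//B3LYP-D3(BJ)/def2-SVP in the gas phase. In the transition state, the propanoyl carbonyl group is s-trans to the forming N6-C1 double bond. Judged by how far the bond changes have come, the transition state is central. For the breaking bond, C4-C1 reaches half of its change at 46% of the stretch of the path in which the bonds change.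

In how many stages do the changes run? Along the path the bonds change in one stage.

What remains to look at is the close of the stretch, and there the distance between C4 and C1. 100% into the stretch of the path in which the bonds change, the electronic energy at B3LYP-D3(BJ)/def2-SVP in the gas phase stands at 17.7 kcal/mol above the minimum at the reactant end of the path; C4-C1 is 2.60 Å long (bond order 0.14).

The point at 100% of that stretch is not the path's end: its energy stands 15.1 kcal/mol above the minimum at the product end of the path. The computed step has a reaction energy of 2.6 kcal/mol in electronic energy between the minima at the two ends of the path at B3LYP-D3(BJ)/def2-SVP in the gas phase.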